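I start where the forecaster started. The forecaster thought that everything in the drawn structures should make this step costly. The reactant is `C[NH:7]c1[cH:6][cH:1][nH:2][n:5]1`, a five-membered ring with two neighbouring nitrogens and a methylamino group outside it. The product is `C[NH+]1[N-]C1=CC=N`, a three-membered ring with an open chain hanging from it.

I read the bonds off the drawing. N7 carries the methyl group and sits on the ring carbon next to N5. N7-N5 forms. N5-N2 breaks. That closes a small ring of N7, N5 and the carbon between them. N7 ends with a formal positive charge, N5 with a formal negative one. N2 leaves the ring and becomes the end of the chain through C1 and C6.

Now the forecaster's argument for the barrier. The forecaster reasoned that the reactant would give up the stabilization of its delocalized ring. It reasoned that the product would have to pay for a three-membered ring holding two nitrogens. The forecaster argued that separated charges would find no outside support in this medium. The methyl group and the conjugated chain were expected to help somewhat, and the forecaster judged that this help would fall short of compensating. From this it expected a barrier above what a rearrangement of this kind should usually need.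

Then the geometry. The forecaster held that a costly product should pull the transition state toward itself. It expected N5-N2 to be largely broken there. It expected N7-N5 to be closing in toward its final ring value.

I turn to the calculation, geometry before energy. The reacting atoms form a ring of six at the saddle point. The calculation gives N5-N2 at 1.35 Å at the reactant end of the path and N7-N5 at 1.54 Å at the product end of the path. Those are the two anchors. Between them, the saddle point shows lengths of 1.79 Å for N7-N5 and 2.40 Å for N5-N2 at the transition state.

How far has each bond gone? A convention comes in here: by bond order is meant the Wiberg bond order in the IAO basis, by charge the IAO charge. The calculation finds that N5-N2 has made 84% of its change in bond order at the transition state. It also finds that N7-N5 has made 66% of its change in bond order. As for the sequence, along the path N5-N2 changes before N7-N5. And along the path the bonds change in one stage.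

Where does the charge go? The calculation gives N2 with a charge of -0.11 e at the reactant end of the path. At the saddle point it gives N2 with a charge of -0.47 e at the transition state. I note that and move on.

The motion across the top comes with a single imaginary frequency of 416i cm-1. In that motion, N5-N2 makes up 63% of the stretching of the two forming and breaking bonds in the imaginary mode.

Now I need the energy. One statement covers it: what follows is electronic energy at B3LYP-D3(BJ)/def2-SVP in the gas phase wherever nothing else is named, with each barrier counted from the minimum at the reactant end of the path. The calculation gives an 82.6 kcal/mol barrier in electronic energy above the minimum at the reactant end of the path at B3LYP-D3(BJ)/def2-SVP in the gas phase. For the step as a whole it gives a reaction energy of 76.0 kcal/mol in electronic energy between the minima at the two ends of the path at B3LYP-D3(BJ)/def2-SVP in the gas phase.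

I go through the guesses one at a time. On the height of the climb: the blind forecast of 70.0 kcal/mol for the barrier in electronic energy above the minimum at the reactant end of the path at B3LYP-D3(BJ)/def2-SVP in the gas phase came out 12.6 kcal/mol too low. On the forming bond: the blind forecast of 1.80 Å for N7-N5 at the transition state came out 0.01 Å too long, which counts as a hit. On the breaking bond: the forecast of 2.05 Å for N5-N2 came out 0.35 Å too short. On where the saddle point sits along the path: the blind forecast that the transition state would be late holds: this is a late transition state.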